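What has to happen to the bonds in `C[C@@:4]1(c2ccoc2)[CH2:1][O:5][C:3]1=O>>C[C:4](c1ccoc1)=[C:3]=O.[CH2:1]=[O:5]`, and how large is the barrier of this step?

The bonds to break are C4-C1 and O5-C3, while C4-C3 rises to a double bond and C1-O5 rises to a double bond. The step drawn here, read from left to right, is a [2+2] cycloreversion of a beta-lactone to a ketene and a carbonyl compound. The reactant `C[C@@:4]1(c2ccoc2)[CH2:1][O:5][C:3]1=O` contains a four-membered ring built from C1, O5, C3 and C4. C3 is the carbonyl carbon of this ring: it carries an exocyclic oxygen through a double bond and is joined to O5 and to C4. O5 is the ring oxygen, and it links C3 to C1. C1 is a methylene carbon with two hydrogens, joined to O5 and to C4. C4 is a quaternary stereocentre, and its four substituents are C1, C3, a methyl group and a furan ring. That furan ring is attached through a carbon one atom removed from the furan oxygen. The methyl group and the furan ring stand outside the list of changing bonds. The reactant gives two molecules. In the ketene `C[C:4](=[C:3]=O)c1ccoc1`, C4 bears the methyl group and the furan ring and is doubly bonded to C3, which now has two double bonds, one to C4 and one to its oxygen. C4 is no longer a stereocentre. The second molecule is formaldehyde, `[CH2:1]=[O:5]`, in which C1 bears its two hydrogens and O5 is a terminal oxygen.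

Gas phase, electronic energies, barriers from the reactant at its lowest located minimum; the geometries come from B3LYP-D3(BJ)/def2-SVP. 57.5 kcal/mol at B3LYP-D3(BJ)/def2-SVP, 55.0 kcal/mol at B3LYP-D3(BJ)/def2-TZVP: this step's barrier moves by -2.5 kcal/mol between the two. The 161 steps of its class computed alike show -2.7 kcal/mol in the median for that change, eight of ten between -3.6 kcal/mol and -2.3 kcal/mol: this step lies inside that span. What to allow for on a next step of this class computed alike: 0.9 kcal/mol around the barrier at B3LYP-D3(BJ)/def2-SVP with the class's median added, as in eight of ten or more of these steps. Tried on this step: 54.8 kcal/mol expected, 55.0 kcal/mol found at B3LYP-D3(BJ)/def2-TZVP: off by 0.2 kcal/mol, inside the allowance. On the same geometries the more reliable ωB97M-V/def2-TZVP gives this step a barrier of 63.6 kcal/mol.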